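`C[C:6](=[CH2:9])[N-:7][N+:3]#[C:8]c1ccccc1>>C[C:6]1=[N:7][N:3]=[C:8](c2ccccc2)[CH2:9]1`

`c1ccc([C:8]#[N+:3][N-:7][C:6](c2cccnc2)=[CH2:9])cc1>>c1ccc([C:8]2=[N:3][N:7]=[C:6](c3cccnc3)[CH2:9]2)cc1`

Each of the two reactions drawn here, read from left to right, is a 1,5-electrocyclisation of an N-vinyl nitrile imine.

In the methyl member and the 3-pyridyl member alike, the reacting chain consists of the same five atoms, C9, C6, N7, N3 and C8, and C8 carries a phenyl group. Each reactant is an open-chain molecule, neutral overall, with a formal negative charge on N7 and a formal positive charge on N3. C8 is joined to N3 by a triple bond, and N7 bears C6, which is joined by a double bond to the methylene carbon C9. The one bond that forms as drawn is C8-C9, between the two ends of the chain, and no bond breaks outright. In the same step C6-C9 drops to a single bond, N7-C6 rises to a double bond, and C8-N3, triple in the reactant, is drawn double in the product. The one group that is changed sits on C6: a methyl group in the methyl member, a 3-pyridyl group, joined through a ring carbon, in the 3-pyridyl member. C6 itself gains no bond and loses none as drawn, and it stands next to C9, an atom of the new bond. Each product is a neutral five-membered ring of C6, N7, N3, C8 and C9, with a methylene at C9, the phenyl group on C8 and the varied group on C6.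

No lower barrier is named where the two lie within 1.0 kcal/mol; no structure is optimised anew for the other kind of energy: geometries and harmonic frequencies are those of B3LYP-D3(BJ)/def2-SVP; the level B3LYP-D3(BJ)/def2-SVP and the gas phase apply to every barrier here; either member's barrier starts from the reactant at its lowest located minimum; a free energy here means 298.15 K and an ideal gas at 1 atm for every molecule.

For the methyl member the barrier in electronic energy is 17.1 kcal/mol, for the 3-pyridyl member it is 16.0 kcal/mol: the 3-pyridyl member has the lower barrier, by 1.1 kcal/mol.

In free energy, the methyl member has a barrier of 17.7 kcal/mol and the 3-pyridyl member one of 17.1 kcal/mol; at 0.6 kcal/mol apart the two are too close to call.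

Going from electronic energy to free energy, the barrier of the methyl member moves by +0.6 kcal/mol, that of the 3-pyridyl member by +1.1 kcal/mol; the gap between the two, counted as the 3-pyridyl member's barrier less the methyl member's, changes from -1.1 kcal/mol to -0.6 kcal/mol, by 0.5 kcal/mol.

Over 86 counted pairs, made of 59 reactions of this class, the same change of the kind of energy moves a barrier by 0.7 kcal/mol in the median and a pair's gap by 0.4 kcal/mol, sizes without sign; eight of ten gaps move by 0.6 kcal/mol or less; among the 41 pairs with a called gap in electronic energy the order is the same in free energy for 30, the other way round for none and too close to call for 11; this pair is among those counted.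

If a further pair of this class is in question, the estimate of the gap in free energy is the gap in electronic energy, to within 0.6 kcal/mol in eight cases of ten; a barrier by itself moves by 0.7 kcal/mol in the median, more than a gap (0.4 kcal/mol) but less than twice as far; what is counted is what the change of the kind of energy does to a pair's gap, not the error of the harmonic treatment.

This pair's own move of the gap, 0.5 kcal/mol, lies within the 0.6 kcal/mol that covers eight cases of ten; the pair's order, called in electronic energy, comes too close to call in free energy.

How often such an estimate holds was counted on some computed cases of the class; for further cases it may hold less often.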